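Start at the reactant end of the path, where every bond is still as drawn: `FC(F)(F)[C:3]1=[CH:5][CH2:2][N:4]=[N:1][CH2:9]1>>FC(F)(F)[C:3]([CH:5]=[CH2:2])=[CH2:9].[N:4]#[N:1]`.

The step drawn here, read from left to right, is a retro-Diels-Alder loss of dinitrogen from a 3,6-dihydropyridazine to a diene.

Notes for later, going round the reactant `FC(F)(F)[C:3]1=[CH:5][CH2:2][N:4]=[N:1][CH2:9]1` atom by atom. It is one ring of six atoms: C3, C5, C2, N4, N1, C9, and back to C3. Four of these are carbon and two are nitrogen. N4 and N1 are bonded to each other by a double bond, and the other double bond of the ring is C3-C5. Two ring carbons separate these double bonds on the two sides: C2 links C5 to N4, and C9 links C3 to N1. C2 and C9 are both methylene carbons, each with two hydrogens.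

Now what each reacting atom carries. C3 bears the trifluoromethyl group, the one substituent on the ring. C5 bears one hydrogen. N4 and N1 bear nothing beyond their ring bonds. The two ring ends are therefore different as drawn: C9 is bonded directly to the carbon with the trifluoromethyl group, while C2 is bonded to C5, the carbon with the hydrogen. So C2-N4 and C9-N1 are two distinct bonds in this molecule, and the labels have to be kept apart.

Now the changes, read off the two sides of the arrow. Two bonds break: C2-N4 breaks and C9-N1 breaks. Nothing new is drawn between atoms that were unconnected in the reactant. The nitrogen pair leaves as dinitrogen, `[N:4]#[N:1]`, and N1-N4 rises to a triple bond. In the carbon part, C2-C5 rises to a double bond, C3-C9 rises to a double bond, and C5-C3 drops to a single bond. What remains is the diene `[CH2:2]=[CH:5][C:3](=[CH2:9])C(F)(F)F`, an open chain of four carbons running C9, C3, C5, C2, with a methylene end at C9 and another at C2. The trifluoromethyl group stays on C3, and C5 keeps its hydrogen. One ring has become two separate molecules, and all six of these bond changes belong to the same step.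

Counted from the minimum at the reactant end of the path, the energies are electronic, at B3LYP-D3(BJ)/def2-SVP in the gas phase; how far a bond has come is measured by the share made of its change in Wiberg bond order from end to end of the path.

The barrier comes to 9.8 kcal/mol, the reaction energy to -30.1 kcal/mol.

The saddle point in numbers: C2-N4 1.88 Å (bond order 0.55) and C9-N1 1.80 Å (bond order 0.60).

The 274 steps of its class, computed alike, have a median of 38% for how far the two breaking bonds have come at the saddle point, and eight of ten lie between 35% and 41%; here it is 39% on the mean: this step lies inside that span.

These steps split at their median reaction energy, -31.5 kcal/mol: the more downhill half has its saddle points at a median of 38%, the other half at 39%: within a point of each other: in this class the two halves do not part; this step is of the less downhill half.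

Three classes, computed alike and ordered by their median reaction energies, each with that median and, behind it, the median of how far the bonds have come at its saddle points: this step's own class, 274 steps: -31.5 kcal/mol, 38%; 142 steps of the kind a loss of carbon dioxide from a beta-lactone ([2+2] cycloreversion to an alkene): -14.7 kcal/mol, 59%; 73 steps of the kind a 1,5-shift of an acyl group between the two oxygens of an enol ester of a 1,3-dicarbonyl compound: +0.3 kcal/mol, 50%.

A next step of this step's class has 3 points to allow for around the class's median: eight of ten or more of its steps keep within that. With the geometries unchanged, a better level, ωB97M-V/def2-TZVP, gives this step a reaction energy of -35.2 kcal/mol. At ωB97M-V/def2-TZVP the median reaction energy for this step's class would be about -36 kcal/mol in place of -31.5 kcal/mol.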